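The reactant end of the path holds two partners, and each changing bond still stands as drawn on the left. The step as drawn is `Cc1ccc([NH2+:7][BH3-:3])cc1.C[CH:5]=[O:6]>>Cc1ccc([NH:7][BH2:3])cc1.C[CH2:5][OH:6]`. The step drawn here, read from left to right, is a transfer of two hydrogens from an amine borane to a carbonyl group.

On the left, N7 carries the ring, two hydrogens and B3, and H7 is one of those two hydrogens. The ring bears a methyl group at the para position. B3 carries three hydrogens, and H3 is one of them. N7 has a formal positive charge and B3 a formal negative charge. The second partner is a small carbonyl compound: C5 carries a methyl group and one hydrogen, and it is joined to O6 by a double bond.

Comparing the two sides of the drawing shows what has to happen. H7 moves from N7 to O6, the oxygen end of the carbonyl group. H3 moves from B3 to C5, the carbon end. Thus H7-N7 and B3-H3 break, while H7-O6 and H3-C5 form. C5-O6 drops to a single bond, and the right side shows a hydroxyl group at O6. On that side N7 keeps the ring and one hydrogen, B3 keeps two hydrogens, and both atoms have lost their formal charges. B3-N7 is drawn as a single bond on both sides.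

What follows is electronic energy at B3LYP-D3(BJ)/def2-SVP in the gas phase wherever nothing else is named, with each barrier counted from the complex of the two partners. The charges are IAO charges and the bond orders are of Wiberg's kind, in the IAO basis.

The atoms to look at on the way are H7, between N7 and O6, and H3, between B3 and C5. 24% into the stretch of the path in which the bonds change, the electronic energy at B3LYP-D3(BJ)/def2-SVP in the gas phase stands at 9.0 kcal/mol above the complex of the two partners; H7-O6 is 1.54 Å long (bond order 0.16), H3-C5 is 1.66 Å long (0.19), H7-N7 is 1.06 Å long (0.73), B3-H3 is 1.26 Å long (0.75).

Where does the transition state lie? The transition state lies at 37% of the stretch of the path in which the bonds change. How far have the four forming and breaking bonds moved at that saddle point? The four forming and breaking bonds have made 37% of their change in bond order at the transition state, on average: by that measure (under 40% early, over 60% late) it is early; where it lies on the way, in per cent of the stretch, is another measure. How high is the transition state? The calculation gives an 11.0 kcal/mol barrier in electronic energy above the complex of the two partners at B3LYP-D3(BJ)/def2-SVP in the gas phase. Beside it stands a 15.3 kcal/mol barrier in electronic energy above the complex of the two partners at ωB97M-V/def2-TZVP//B3LYP-D3(BJ)/def2-SVP in the gas phase. The path has a single stage.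

On the far side of the saddle point, the atoms to look at are again H7 and H3, each with its old and its new neighbour. 97% into the stretch of the path in which the bonds change, the electronic energy at B3LYP-D3(BJ)/def2-SVP in the gas phase stands at 11.5 kcal/mol below the complex of the two partners; H7-O6 is 0.97 Å long (bond order 0.81), H3-C5 is 1.11 Å long (0.90), H7-N7 is 1.92 Å long (0.07), B3-H3 is 2.10 Å long (0.04).

The point at 97% of that stretch is not the path's end: its energy stands 8.9 kcal/mol above the minimum at the product end of the path. In the calculation, the step has a -20.4 kcal/mol reaction energy in electronic energy between the minima at the two ends of the path at B3LYP-D3(BJ)/def2-SVP in the gas phase.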